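`Clc1ccccc1[C:7]#[N+:4][O-:9].C[C:1]#[C:8]C>>C[c:1]1[c:7](-c2ccccc2Cl)[n:4][o:9][c:8]1C`

`CC(C)[C:7]#[N+:4][O-:9].C[C:1]#[C:8]C>>CC(C)[c:7]1[n:4][o:9][c:8](C)[c:1]1C`

The two reactions shown share their class: either one, taken from left to right as drawn, is a 1,3-dipolar cycloaddition of a nitrile oxide to an alkyne.

One group is swapped: the 2-chlorophenyl member has a 2-chlorophenyl group on C7, and the isopropyl member has an isopropyl group there. On the left-hand side of each reaction stand two separate molecules. One is the nitrile oxide, with C7 triply bonded to N4, a formal plus charge on N4 and a formal minus charge on O9. The other is the alkyne, with C1 triply bonded to C8 and a methyl group on each of these two carbons. On the right-hand side stands a single molecule with no formal charges, built on a five-membered ring that runs C7, C1, C8, O9, N4. Two bonds are new on the right: C7-C1 forms and O9-C8 forms. As drawn, no pair of bonded atoms comes apart. C7-N4 and C1-C8 are triple bonds on the left and ring bonds on the right. The swapped group stands directly on C7, an atom whose bonds change, on both sides: on the nitrile oxide carbon at left, on a ring carbon at right. In the 2-chlorophenyl member the chlorine is further off, on the phenyl carbon next to the one bonded to C7. In the isopropyl member the central carbon, bonded to C7, carries two methyl groups.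

The reaction energies compared are electronic ones, for the gas phase; the same structures, those optimised at B3LYP-D3(BJ)/def2-SVP, are used at both levels; a difference of 1.0 kcal/mol or less is too close to call; above that, the lower reaction energy is the more negative or less positive one; for both members the reaction energy is taken between the separate, relaxed molecules of the two sides, right-hand side less left-hand side.

Taken at B3LYP/def2-SVP, the reaction energy is -69.5 kcal/mol in the 2-chlorophenyl member's case and -71.7 kcal/mol in the isopropyl member's: the isopropyl member is lower in reaction energy by 2.2 kcal/mol.

For the reaction energy at B3LYP-D3(BJ)/def2-SVP the calculation returns -77.7 kcal/mol for the 2-chlorophenyl member and -79.1 kcal/mol for the isopropyl member; the isopropyl member's reaction energy is the lower of the two, by 1.4 kcal/mol.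

Run the isopropyl member's reaction forwards and the 2-chlorophenyl member's backwards, on paper: the energy of that exchange is the isopropyl member's reaction energy less the 2-chlorophenyl member's.

On going from B3LYP/def2-SVP to B3LYP-D3(BJ)/def2-SVP the reaction energy of the 2-chlorophenyl member shifts by -8.2 kcal/mol, the one of the isopropyl member by -7.4 kcal/mol; with its sign, the difference is -2.2 kcal/mol before and -1.4 kcal/mol after the change, 0.8 kcal/mol apart.

In this class, where 245 pairs of 172 reactions are counted, the median shift of a reaction energy is 6.4 kcal/mol in size, the median change of a difference 0.4 kcal/mol; eight in ten differences change by 0.9 kcal/mol or less; of 162 pairs with a lower member at B3LYP/def2-SVP, that member is still the lower at B3LYP-D3(BJ)/def2-SVP in 144, the other one in none, and the call is too close in 18; this pair is one of the pairs counted for the class.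

On a further pair from this class, the difference at B3LYP/def2-SVP is kept as the estimate at B3LYP-D3(BJ)/def2-SVP, with 0.9 kcal/mol either way covering eight cases out of ten; the ranking is kept in 144 of 162 ranked pairs; a difference changes by 0.4 kcal/mol in the median, a reaction energy on its own shifts by 6.4 kcal/mol: at least twice as much; the accuracy of either level is not what these counts test.

Carried over unchanged, this pair's difference would be off by 0.8 kcal/mol, within the 0.9 kcal/mol allowed; the isopropyl member stays the lower member, at B3LYP/def2-SVP and at B3LYP-D3(BJ)/def2-SVP.

How often such an estimate holds was counted on some computed cases of the class; for further cases it may hold less often.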